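What could the forecaster see, and what was hidden? Visible were the drawn structures: the aldehyde `C[CH:6]=[O:4]`, the four-membered ring ketone `CC1C[CH:5](C)[C:3]1=O`, and the six-membered ring product `CC1C[CH:5](C)[CH:6](C)[O:4][C:3]1=O`. Visible too was the list of changes. C6-C5 forms, C3-O4 forms, and C5-C3 breaks, so the two atoms of the aldehyde group end up between C5 and C3 in the product ring. The four reacting atoms C3, O4, C6 and C5 make a ring of four at the saddle point. Hidden was every number.

How did the reasoning run from there? The forecaster reasoned that a swap of one single bond for two new ones across a carbon-oxygen double bond is unfavourable by orbital symmetry, so that the climb should be costly whatever the product gives back. The forecaster thought that C3 would attract O4, so that this contact should be the one drawn in closest among the new bonds. The forecaster argued that the small ring should make C5-C3 easier to stretch than an ordinary carbon-carbon bond. It reasoned that C5-C3 would therefore be stretched beyond its normal length, but would stay short of the separation in the product. On where the saddle point sits between the two sides, the forecaster expected a central one.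

What has to be known before anything is compared? Whose numbers these are. The saddle point and the energies, at B3LYP-D3/TZVP, come from the RGD1 data set, which assigned the saddle point to this reaction with a trained classifier and reports no path followed from it at a DFT level; ours, on the data set's geometries, are the bond orders and charges, at B3LYP-D3(BJ)/def2-SVP. On conventions, the level is B3LYP-D3/TZVP in the gas phase and the energies are given in electronic energy, unless something else is named; a barrier is counted from the separate reactants, each as the data set optimised it on its own.

Which geometry belongs to the saddle point? The calculation gives lengths of 2.25 Å for C6-C5 and 1.87 Å for C3-O4 and 2.07 Å for C5-C3 at the transition state. Distances alone do not tell what share of its change a bond has made, and for that a definition is needed: the charges are IAO charges and the bond orders are of Wiberg's kind, in the IAO basis, at B3LYP-D3(BJ)/def2-SVP on the data set's geometries. With that in hand, the calculation gives a bond order of 0.31 for C6-C5 at the transition state, a bond order of 0.35 for C3-O4 and a bond order of 0.39 for C5-C3. The double bond of the aldehyde shows a bond order of 1.33 for C6-O4. How far has each bond come? On the two new bonds: C6-C5 has made 31% of its change in bond order, and C3-O4 has made 32% of its change in bond order. On the ring bond: C5-C3 has made 59% of its change in bond order. Comparing the ring bond with the carbon-oxygen contact, at the transition state, C5-C3 is further along than C3-O4. For the average, the three forming and breaking bonds have made 41% of their change in bond order on average at the transition state.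

Where does the charge sit in the ring of four? The calculation gives C5 with a charge of -0.22 e, C3 with a charge of 0.45 e and O4 with a charge of -0.48 e. The aldehyde carbon appears as C6 with a charge of 0.24 e.

How high is the climb? The calculation gives a barrier of 50.3 kcal/mol in electronic energy at B3LYP-D3/TZVP in the gas phase (above the separate reactants, each as the data set optimised it on its own). What does the product return? The calculation gives a reaction energy of -37.4 kcal/mol in electronic energy at B3LYP-D3/TZVP in the gas phase (between the molecules of the two sides, each as the data set optimised it on its own). For the way back it gives a reverse barrier of 87.7 kcal/mol in electronic energy at B3LYP-D3/TZVP in the gas phase (above the product as the data set optimised it on its own).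

Now the verdicts, item by item. On the position of the saddle point: the blind forecast that the transition state would be central holds: the transition state is central. On the new carbon-oxygen contact: the blind forecast of 1.95 Å for C3-O4 at the transition state was 0.08 Å too long, which counts as a hit. On the ring bond: the forecast of 2.05 Å for C5-C3 was 0.02 Å too short, which counts as a hit. On the height: the blind forecast of 45.0 kcal/mol for the barrier in electronic energy at B3LYP-D3/TZVP in the gas phase (above the separate reactants, each as the data set optimised it on its own) was 5.3 kcal/mol too low.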